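Notes on this step, structures first: `O[N:3]=[CH2:6].CN(N)[CH:9](C)[NH2:7]>>O[NH:3][CH3:6].[H]/[N:7]=[C:9](\C)N(C)N`. In `[CH2:6]=[N:3]O`, N3 carries a hydroxyl group and sits in a double bond to C6, a methylene end. In `C[CH:9]([NH2:7])N(C)N`, C9 carries a methyl group, the hydrogen H9, the amino nitrogen N7 and a second nitrogen, and that second nitrogen bears a methyl group and an amino group of its own. N7 holds H7 and one further hydrogen. Across the arrow, `[CH3:6][NH:3]O` has the hydroxyl group and the former H9 on N3, and C6 is now a methyl group that holds the former H7. Then `[H]/[N:7]=[C:9](\C)N(C)N` keeps the methyl group and the second nitrogen on C9, and N7 keeps one hydrogen and stands in a double bond to C9.

The list of changes is short. C6-H7 forms and N3-H9 forms. N7-H7 breaks and C9-H9 breaks. C9-N7 rises to a double bond and C6-N3 drops to a single bond. So two hydrogens cross between the molecules: H9 goes from C9 to N3, and H7 goes from N7 to C6. The reacting atoms form a ring of six atoms at the transition state: C6, N3, H9, C9, N7, H7. The hydroxyl group, the methyl group on C9 and the second nitrogen carry no bond on that list.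

What should such a step cost, and how should it run, going by the drawing alone? The forecaster reasoned that two nitrogens would push electron density into C9. It argued that loss of H9 as a hydride would then leave a well stabilized cation. It reasoned that the natural receiver of a hydride on a carbon-nitrogen double bond would be the carbon. Here H9 would have to land on N3 and the proton-like H7 would have to land on C6. The forecaster judged that H9 alone on N3 would leave negative charge on C6. It judged that H7 alone on C6 would leave a nitrenium-like centre on N3. The forecaster concluded that neither partial transfer would give a reasonable intermediate. So the path should run as one concerted event with no second stage. The forecaster expected the mismatch of polarity to make the step expensive. Within the event, C9-H9 should change before N7-H7 because the cationic character left on C9 would be spread over both neighbouring nitrogens. Neither half-step would be strongly favoured over the other, so the transition state should be central.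

Now the calculation. Convention for these notes: the level is B3LYP-D3(BJ)/def2-SVP in the gas phase and the energies are given in electronic energy, unless something else is named; a barrier is counted from the complex of the two partners. By bond order is meant the Wiberg bond order in the IAO basis.

Four distances are worth watching along the path: C6-H7 and N3-H9 for the arriving hydrogens, N7-H7 and C9-H9 for the leaving ones. Where do these four stand on the climb? At 26% of the stretch of the path in which the bonds change the electronic energy at B3LYP-D3(BJ)/def2-SVP in the gas phase is 21.9 kcal/mol above the complex of the two partners, with C6-H7 at 1.93 Å (bond order 0.05), N3-H9 at 1.63 Å (0.12), N7-H7 at 1.02 Å (0.88), C9-H9 at 1.11 Å (0.80).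

Where along this stretch is the transition state? The transition state lies at 59% of the stretch of the path in which the bonds change. And how high is it? The climb comes out as a barrier of 44.3 kcal/mol in electronic energy above the complex of the two partners at B3LYP-D3(BJ)/def2-SVP in the gas phase. Beside it stands a barrier of 55.3 kcal/mol in electronic energy above the complex of the two partners at ωB97M-V/def2-TZVP//B3LYP-D3(BJ)/def2-SVP in the gas phase. On the height: the blind forecast of 40.0 kcal/mol for the barrier in electronic energy above the complex of the two partners at B3LYP-D3(BJ)/def2-SVP in the gas phase lies 4.3 kcal/mol under the calculated value.

Next, the position of the saddle point and the course of the path. The blind forecast that the transition state would be central holds: judged by how far the bond changes have come, the transition state is central. As for the overall course, the forecast that the path would run in one stage holds: the path runs in one stage.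

Now compare the bonds at the saddle point, pair by pair. At the transition state, C9-H9 is further along than N7-H7. At the transition state, N3-H9 is further along than C6-H7. Turning to the sequence of the two breaking bonds, the blind forecast that C9-H9 would change before N7-H7 along the path has the numbers leaning for it: they put C9-H9 ahead, though not by enough on every measure for a firm call.

Now the far side of the stretch, with the same four bonds in view. At 98% of the stretch of the path in which the bonds change the electronic energy at B3LYP-D3(BJ)/def2-SVP in the gas phase is 14.6 kcal/mol above the complex of the two partners, with C6-H7 at 1.10 Å (bond order 0.87), N3-H9 at 1.02 Å (0.87), N7-H7 at 1.77 Å (0.08), C9-H9 at 1.91 Å (0.04). The point at 98% of that stretch is not the path's end: its energy stands 24.0 kcal/mol above the minimum at the product end of the path. The calculation gives a reaction energy in electronic energy between the minima at the two ends of the path at B3LYP-D3(BJ)/def2-SVP in the gas phase that comes to -9.4 kcal/mol.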